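The forecaster thought first of a ring that opens while a hydrogen shifts. The reactant is `C[C@@:9]1(N)[C:4](=O)[CH2:8]1`, a three-membered ring made of C9, C4 and C8. C4 carries the carbonyl oxygen, C9 carries a methyl group and an amino group, and C8 carries H8.

What has to change between the drawn structures? The product is `C[C@@H:9](N)[CH:8]=[C:4]=O`. C9-C4 breaks, C8-H8 breaks, C9-H8 forms, and C8-C4 rises to a double bond. The reacting atoms C9, C4, C8 and H8 form a ring of four atoms at the saddle point.

How would the charge be spread while the ring opens? The forecaster reasoned that the electrons of the stretching ring bond should stay on the carbonyl carbon. It reasoned that the carbon bearing the amino group would then take on cationic character. The nitrogen lone pair was expected to stabilise that charge. The forecaster pictured the hydrogen arriving there as a hydride from the neighbouring carbon.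

What would that mean for the geometry? The forecaster argued that the amino group should carry much of the load, so the ring bond would be substantially broken and correspondingly long. The hydrogen was expected to bridge its two carbons with its transfer partly done, which would leave the new bond to it stretched. The forecaster judged that the transition state as a whole would be central.

How high would the barrier be? The forecaster thought that a hydrogen shift joined to the cleavage of a ring bond should be costly in itself. It reasoned that the push of the amino group, the pull of the carbonyl group and the opening of the small ring would bring the cost down.

Where do the atoms stand at the saddle point? The calculation gives 1.48 Å for C8-H8 and 1.55 Å for C9-C4 and 1.20 Å for C9-H8 at the transition state.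

How far has each bond changed there? For what comes next, the charges are IAO charges and the bond orders are of Wiberg's kind, in the IAO basis, at B3LYP-D3(BJ)/def2-SVP on the data set's geometries. The calculation gives a bond order of 0.30 for C8-H8 at the transition state, a bond order of 0.82 for C9-C4 and a bond order of 0.61 for C9-H8. On the two breaking bonds: the bond order of C9-C4 at the transition state, 0.82, is larger than that of C8-H8, 0.30. The bond between C8 and C4 shows a bond order of 1.31 for C8-C4 at the transition state. As shares of the whole change: C8-H8 has made 68% of its change in bond order, and C9-H8 has made 66% of its change in bond order. For the ring bond, C9-C4 has made 11% of its change in bond order. On the hydrogen's new bond and the ring bond: at the transition state, C9-H8 is further along than C9-C4. Over all of them, the three forming and breaking bonds have made 49% of their change in bond order on average at the transition state.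

Where does the charge sit? The calculation puts 0.06 e on C9 and 0.20 e on H8. On the other two reacting atoms it puts 0.33 e on C4 and -0.33 e on C8. These charges do not bear out the forecaster's picture of a moving hydride with electrons left on the carbonyl carbon: H8 and C4 are both positive.

How high is the climb? A word on the energies: unless something else is named, an energy here is an electronic energy at B3LYP-D3/TZVP in the gas phase, and a barrier is counted from the reactant as the data set optimised it on its own. The RGD1 data set gives the energies, at B3LYP-D3/TZVP; ours, on the set's geometries, are the bond orders and charges, at B3LYP-D3(BJ)/def2-SVP; the set assigned the saddle point to this reaction with a trained classifier, and it reports no path followed from it at a DFT level. The data set lists this step in the opposite direction: the side told here as the reactant is the one that it lists as the product, and the barrier told here is counted from the data set's own energies of the saddle point and of that side. The calculation gives a 51.1 kcal/mol barrier in electronic energy at B3LYP-D3/TZVP in the gas phase (above the reactant as the data set optimised it on its own). Between the two sides it gives a -20.5 kcal/mol reaction energy in electronic energy at B3LYP-D3/TZVP in the gas phase (between the molecules of the two sides, each as the data set optimised it on its own). For the way back it gives a reverse barrier of 71.5 kcal/mol in electronic energy at B3LYP-D3/TZVP in the gas phase (above the product as the data set optimised it on its own).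

Now the verdicts, item by item. On the ring bond: the blind forecast of 2.15 Å for C9-C4 at the transition state is 0.60 Å longer than the calculated value. On the new bond to hydrogen: the forecast of 1.45 Å for C9-H8 is 0.25 Å longer than the calculated value. On the look of the saddle point: the blind forecast that the transition state would be central holds: this is a central transition state. On the barrier: the blind forecast of 40.0 kcal/mol for the barrier in electronic energy at B3LYP-D3/TZVP in the gas phase (above the reactant as the data set optimised it on its own) lies 11.1 kcal/mol under the calculated value.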